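`C[N:7]=[N+:1]=[N-:3].CC(=O)[C:5](C)=[CH2:6]>>CC(=O)[C@@:5]1(C)[N:3]=[N:1][N:7](C)[CH2:6]1`

`C=C[N:7]=[N+:1]=[N-:3].CC(=O)[C:5](C)=[CH2:6]>>C=C[N:7]1[N:1]=[N:3][C@@:5](C)(C(C)=O)[CH2:6]1`

The two reactions shown share their class: either one, taken from left to right as drawn, is a 1,3-dipolar cycloaddition of an azide to an alkene.

The methyl member and the vinyl member have the same alkene on the left-hand side, with the double bond between C5 and C6, and with a methyl group and an acetyl group on C5. Beside that alkene, each left-hand side has an azide, a chain of three nitrogens, N7, N1 and N3, with a formal plus charge on N1 and a formal minus charge on N3. Each right-hand side has a single molecule, a five-membered ring of C5, N3, N1, N7 and C6, with those formal charges gone. Two bonds form: N7-C6 and N3-C5. N7-N1 drops to a single bond, and C6-C5 drops to a single bond. No bond is gone altogether: every pair of atoms joined on the left-hand side stays joined on the right-hand side. The one group that is changed sits on N7: a methyl group in the methyl member, a vinyl group in the vinyl member. On the left-hand side, N7 is the azide nitrogen at the opposite end of the chain from N3. On the right-hand side, N7 is the ring nitrogen between N1 and C6. On both sides, the group stands directly on an atom whose bonds change.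

The reaction energies compared are electronic ones, for the gas phase; lower means more negative or less positive, and a lower member is named only where the two differ by more than 1.0 kcal/mol; either member's reaction energy is a difference between the separate, relaxed molecules of the two sides: right-hand side less left-hand side; structures are not part of the comparison: reactants and products are those optimised at B3LYP-D3(BJ)/def2-SVP for both levels.

For the reaction energy at M06-2X/def2-TZVP the calculation returns -27.2 kcal/mol for the methyl member and -29.0 kcal/mol for the vinyl member; the two differ by 1.8 kcal/mol, with the vinyl member the lower.

The methyl member's reaction energy at ωB97M-V/def2-TZVP amounts to -30.7 kcal/mol, the vinyl member's to -32.2 kcal/mol: a difference of 1.5 kcal/mol, and the vinyl member lies lower.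

Run the vinyl member's reaction forwards and the methyl member's backwards, on paper: the energy of that exchange is the vinyl member's reaction energy less the methyl member's.

The step from M06-2X/def2-TZVP to ωB97M-V/def2-TZVP changes the reaction energy of the methyl member by -3.5 kcal/mol and that of the vinyl member by -3.2 kcal/mol; the difference between the two changes by 0.3 kcal/mol, from -1.8 kcal/mol to -1.5 kcal/mol.

In this class, where 837 pairs of 758 reactions are counted, a pair's difference changes by a median of 0.2 kcal/mol, against 3.3 kcal/mol for a reaction energy alone, both as sizes; in eight pairs out of ten the change is 0.4 kcal/mol or less; for the 538 pairs that can be ranked at M06-2X/def2-TZVP, the ranking at ωB97M-V/def2-TZVP is the same in 514, reversed in none and too close to call in 24; this pair was itself counted for the class.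

For a pair of the class that was not counted, take the difference at ωB97M-V/def2-TZVP to be its value at M06-2X/def2-TZVP: within 0.4 kcal/mol of that value eight times out of ten; of the 538 ranked pairs the ranking survives in 514; one reaction energy alone shifts by 3.3 kcal/mol in the median, at least double the 0.2 kcal/mol of a difference; what is measured is the change of level, not the error of either level.

Carried over unchanged, this pair's difference would be off by 0.3 kcal/mol, within the 0.4 kcal/mol allowed; the vinyl member stays the lower member, at M06-2X/def2-TZVP and at ωB97M-V/def2-TZVP.

How often such an estimate holds was counted on some computed cases of the class; for further cases it may hold less often.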